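`C[C:6]#[N+:4][S-:5].CS(=O)(=O)/[N:9]=[CH:1]/C`

Notes to self on this step. Start with the drawing. In the left partner C6 carries a methyl group and is triple-bonded to N4, and N4 carries S5, a terminal sulfur with no other substituent. The formal plus sits on N4, the formal minus on S5. In the right partner C1 carries a methyl group and a hydrogen and is double-bonded to N9, and N9 carries the methylsulfonyl group. That sulfonyl sulfur has no label and stays outside the ring. So every reacting atom at an end of its partner has a group on it, S5 excepted.

As drawn: `C[C:6]#[N+:4][S-:5].CS(=O)(=O)/[N:9]=[CH:1]/C>>CS(=O)(=O)[N:9]1[S:5][N:4]=[C:6](C)[C@H:1]1C`

Two bonds form, C6-C1 and S5-N9. Going round the new ring as drawn: C1, C6, N4, S5, N9, back to C1. C6-N4 is drawn triple on the left and double on the right, and C1-N9 drops to a single bond. C1 ends up as a ring carbon with a drawn configuration, still carrying its methyl group and its hydrogen; C6 keeps its methyl group, N9 its sulfonyl group. The formal charges are gone on the right: the drawn molecule is neutral, with S5 a two-bonded sulfur between N4 and N9.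

The step drawn here, read from left to right, is a 1,3-dipolar cycloaddition of a nitrile sulfide to an imine.

This way round is one of two ways in which these two partners could add; calculation alone does not settle which way such partners take in an experiment.

The setting, unless another is named: electronic energy, B3LYP-D3(BJ)/def2-SVP, the gas phase, with a barrier measured from the complex of the two partners.

Charges are IAO charges and bond orders are Wiberg bond orders in the IAO basis.

The atoms to watch are C6 and C1 on one side, S5 and N9 on the other: once 25% of the stretch of the path in which the bonds change lies behind, the electronic energy at B3LYP-D3(BJ)/def2-SVP in the gas phase has come to 18.7 kcal/mol above the complex of the two partners; C6-C1 measures 2.19 Å (bond order 0.23), S5-N9 measures 2.74 Å (0.15).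

Where does the transition state lie? The transition state comes at 34% of the stretch of the path in which the bonds change.

How high is the barrier? The calculation gives a barrier that comes to 20.4 kcal/mol in electronic energy above the complex of the two partners at B3LYP-D3(BJ)/def2-SVP in the gas phase. Beside it stands a barrier that comes to 24.4 kcal/mol in electronic energy above the complex of the two partners at ωB97M-V/def2-TZVP//B3LYP-D3(BJ)/def2-SVP in the gas phase.

How far along are the two forming bonds at the transition state? At the transition state the two forming bonds stand, on average, at 34% of their change in bond order; under 40% counts as early and over 60% as late, so it is early; the per cent of the stretch measures something else, the place on the way.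

The path has a single stage.

Back to C6-C1 and S5-N9: once 48% of the stretch of the path in which the bonds change lies behind, the electronic energy at B3LYP-D3(BJ)/def2-SVP in the gas phase has come to 16.1 kcal/mol above the complex of the two partners; C6-C1 measures 1.74 Å (bond order 0.71), S5-N9 measures 2.61 Å (0.42).

The point at 48% of that stretch is not the path's end: its energy stands 31.0 kcal/mol above the minimum at the product end of the path.

The calculation finds a reaction energy of -14.9 kcal/mol in electronic energy between the minima at the two ends of the path at B3LYP-D3(BJ)/def2-SVP in the gas phase. On the same geometries the more reliable ωB97M-V/def2-TZVP gives this step a reaction energy of -23.4 kcal/mol.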